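The structure is `[CH3:7][C:4](=O)[N:1]1[C@@H:9]([CH2:5]Oc2c(F)cc(-c3noc(n3)-c3cc(C)nc(c3)NC(C)C)c(c2)Cl)[CH2:2][O:3][CH2:8][CH2:6]1`. At one end lies a pyridine ring bearing a methyl group and an isopropylamino group; an oxadiazole links that ring to a benzene ring carrying fluorine and chlorine, and an ether oxygen on the benzene ring leads through C5 to C9 of a morpholine ring, whose N1 holds the acetyl group of C4 and C7. The source of both geometries and energies is a neural network potential named OrbMol v2. Read round the ring, C6-C8-O3-C2-C9-N1 is the moving part, with the aryl arm hanging from C9 through C5. The motion is a morpholine ring passing out of its chair.

The forecaster began at the amide nitrogen N1, which it took to be nearly flat, with the acetyl group lying in the plane of that nitrogen and either the carbonyl oxygen or methyl C7 sitting close to C9. An equatorial C5 would then clash hard with the acetyl group, so it reasoned that C5 sat axial at the start and that the chair was already relieved of its main strain, leaving the motion little to gain from that source. Leaving the chair, it judged, meant crossing a half-chair-like region in which torsions around C6-C8 and C8-O3 or O3-C2 eclipse. The flat nitrogen was taken to ease flattening on that side and the ring oxygen to offer fewer hydrogens to eclipse, which put the barrier a little below that of cyclohexane. The twist-boat was pictured as keeping C5 roughly pseudoaxial, with the amide conjugation intact and the acetyl group unrotated, the end form paying mainly for leftover torsional strain and a lost gauche arrangement, somewhat below the usual carbocyclic cost. The aryloxymethyl arm was thought free to swing away from contacts and the distant aromatic system a spectator. A weak contact between the aryl ether and ring hydrogens was allowed to shift the energies only a little.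

The calculation followed the ring from minimum to minimum. A chair stands at the start and a boat-like form at the end. In the chair, C5 on C9 is axial. A chair with an axial group need not be the lower of the ring's two chairs. The sum of the three bond angles at N1 is about 355° in the chair, 359° at the top and about 360° in the boat-like form. In the chair the ring's puckering amplitude is 0.53 Å, at the top 0.59 Å, in the boat-like form 0.70 Å. At the top the twist about C4-N1 (zero when flat) comes to about 10°. Barriers count from the starting minimum, as gas-phase electronic energy, unless noted. The ring crosses a barrier of 6.3 kcal/mol in electronic energy. The path was followed from one starting conformer. The same climb carries a barrier of 6.4 kcal/mol in free energy at 298 K, Grimme's treatment of low modes. The second minimum sits 3.4 kcal/mol above the first in electronic energy. In free energy at 298 K, the end minus the start is 3.0 kcal/mol. The boat-like form faces a return barrier of 2.9 kcal/mol in electronic energy. The potential was fitted to ωB97M-V/def2-TZVPD. For the barrier in electronic energy the guess stood at 10.0 kcal/mol, 3.7 kcal/mol too high. On end minus start in electronic energy the forecaster said 5.5 kcal/mol, which is 2.1 kcal/mol too high. The other chair lies beyond this step and was not computed.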